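Question: for the step `O=C1CC[N+:1](=[CH2:4])[N-:7]1.CC(C)OC[C:3]#[CH:8]>>CC(C)OC[C:3]1=[CH:8][N:7]2C(=O)CC[N:1]2[CH2:4]1`, how high is the barrier, how long are the two forming bonds at the transition state, and where on the path does that point stand?

The forecaster could see the two structures, the bonds that change, the level, the medium and the question. It could see no number of the calculation. Its reasoning therefore starts from the drawing alone.

The step drawn here, read from left to right, is a 1,3-dipolar cycloaddition of an azomethine imine to an alkyne.

Partner A is `[CH2:4]=[N+:1]1CCC(=O)[N-:7]1`, which bears N1, C4 and N7, and partner B is `[CH:8]#[C:3]COC(C)C`, which bears C3 and C8.

Partner A is a ring of five atoms. In it N1 carries the formal positive charge and is doubly bonded to C4, while N7 carries the formal negative charge and is bonded to N1 and to the carbonyl carbon. In partner B the triple bond joins C3, which carries the side chain with the ether oxygen, to the terminal carbon C8, which carries a hydrogen. Two bonds form, C4-C3 and N7-C8. C4-N1 drops to a single bond, and the triple bond C3-C8 becomes a double bond. The product holds a second five-membered ring, which shares the nitrogen-nitrogen bond with the first.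

From these structures one would expect a cost on two counts. The forecaster judged that an alkyne would be a poor partner here, and it expected an entropic penalty from bringing two molecules together. Both costs should enter the free-energy barrier. The forecaster expected N7-C8 to be the shorter of the two forming bonds at the transition state. It reasoned that C8 would be the accessible end of partner B, and it expected C4-C3 at the substituted carbon C3 to be the longer bond. It reasoned that both forming bonds would remain long at that point. The forecaster concluded that the transition state would stand midway between reactants and product.

Now to the calculation. Unless the sentence names something else, read every energy as free energy (low modes after Grimme, 1 M) at PBE0-D3(BJ)/def2-TZVP on geometries from B3LYP-D3(BJ)/def2-SVP in the gas phase and every barrier as measured from the separated molecules.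

Which pair of frontier orbitals stands closest across the two partners? The gap from the HOMO of partner B to the LUMO of partner A at B3LYP-D3(BJ)/def2-SVP, 5.6 eV, is smaller than the gap from the HOMO of partner A to the LUMO of partner B at B3LYP-D3(BJ)/def2-SVP, 6.8 eV.

The next matter is the price of the saddle point, split into the bending of each partner and the contact between them. The 11.8 kcal/mol of electronic energy to distort partner A, the 9.4 kcal/mol of electronic energy to distort partner B and the electronic interaction energy of -17.9 kcal/mol between them add up to the barrier of 3.3 kcal/mol in electronic energy above the separated molecules at B3LYP-D3(BJ)/def2-SVP in the gas phase.

For the question as posed, the calculation arrives at a barrier that comes to 19.6 kcal/mol above the separated molecules, in free energy (low modes after Grimme, 1 M) at PBE0-D3(BJ)/def2-TZVP//B3LYP-D3(BJ)/def2-SVP in the gas phase. The blind forecast of 25.0 kcal/mol for the barrier in free energy (low modes after Grimme, 1 M) above the separated molecules at PBE0-D3(BJ)/def2-TZVP//B3LYP-D3(BJ)/def2-SVP in the gas phase proved 5.4 kcal/mol too high.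

Between the two sides of the drawn equation stands a reaction energy that comes to -47.1 kcal/mol between the separate, relaxed molecules of the two sides, in free energy (low modes after Grimme, 1 M) at PBE0-D3(BJ)/def2-TZVP//B3LYP-D3(BJ)/def2-SVP in the gas phase.

As for the course of the bonds, along the path the bonds change in one stage.

Take the carbon-carbon contact at the saddle point. The optimised structure has a C4-C3 distance of 2.19 Å at the transition state. The forecast of 2.38 Å for C4-C3 proved 0.19 Å too long.

Across the other end of the new ring, the structure has an N7-C8 distance of 2.24 Å. The forecast of 2.20 Å for N7-C8 proved 0.04 Å too short, which counts as a hit.

For comparison, the path ends with a C4-C3 distance of 1.52 Å at the product end of the path and an N7-C8 distance of 1.39 Å.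

How far have the bonds come at the saddle point? By bond order is meant the Wiberg bond order in the IAO basis, by charge the IAO charge, at B3LYP-D3(BJ)/def2-SVP. The two new contacts appear as C4-C3 with a bond order of 0.33 at the transition state and N7-C8 with a bond order of 0.28. The two bonds of the old framework appear as C4-N1 with a bond order of 1.40 and C3-C8 with a bond order of 2.50. Charge passes between the molecules as well: partner A has given up 0.03 e of charge at the transition state, and partner B has taken up 0.03 e of charge at the transition state.

Measured against the whole path, C4-C3 stands at 33% of its change in bond order at the transition state, and N7-C8 stands at 25% of its change in bond order. The two forming bonds have made 29% of their change in bond order on average. The blind forecast that the transition state would be central does not hold: the saddle point is early. For steps of this kind the more reliable ωB97M-V/def2-TZVP puts the reaction energy about 3 kcal/mol higher than PBE0-D3(BJ)/def2-TZVP does, which would make it about -44 kcal/mol in free energy for this step. For steps of this kind ωB97M-V/def2-TZVP puts the barrier about 3 kcal/mol higher than PBE0-D3(BJ)/def2-TZVP does.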